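Every bond stays where it is on both sides of this step, and the same drawing serves for start and end: `[c:3]1(-[c:9]2[c:1](ccc[c:6]2[Cl:4])[Br:2])[c:10](nc2c([cH:5]1)cnc(n2)C)[NH2:7]`. We read a fused pair of aromatic rings carrying ring nitrogens and a methyl group, and from its carbon C3 a benzene ring hangs by the single bond C9-C3. The motion is the passage of two linked aromatic rings through a common plane. Now we look at what flanks that bond on each side, the atoms that meet during the turn. Around C9-C3, C10 bears an amino group, C5 bears a hydrogen, C6 bears a chlorine and C1 bears a bromine. A neural network potential named OrbMol v2 produced both energies and geometries. Let us walk the benzene ring through the plane of the fused rings here on the board. In the flat form C6 lines up with C5, and C1 with C10. Both pairings bring a halogen toward the fused core. A second flat form, C6 beside C10, was left out. The drawing leaves us several questions. How far from the plane does the benzene ring sit at rest, and how far does it get at the top? Does the C9-C3 bond stretch, and does the ring lean away by opening an angle at C3? How tight do the contacts get at each edge? How high is the top, and does either end lie lower? We begin with the turn itself. At the transition state the twist about C9-C3 comes to 13°; it is about 85° in the form it leaves and about 85° in the form it reaches. The torsion angle C6-C9-C3-C10 measures 172° in the transition state. We move on to the bond and the angle beside it. In the form it leaves C9-C3 is 1.49 Å, at the transition state 1.50 Å, in the form it reaches 1.49 Å. The angle C9-C3-C10 reads 131° at the saddle, against 120° in the form it leaves and 120° in the form it reaches. Now we read the edges of the passage. Where C6 passes C5, the nearest approach is Cl4···H5 at 2.34 Å. At the saddle point, where C1 meets C10, Br2···H7 is down to 2.34 Å. We turn to the energies. The scale is gas-phase electronic energy, from the first minimum. The benzene ring climbs over a 37.6 kcal/mol barrier on its way through. The path started from one starting conformer. The end minus the start is 0.0 kcal/mol, too little to call one the lower. The potential aims to copy ωB97M-V in def2-TZVPD.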